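What sits where, straight from the drawing: `CC[C:1](CC(F)F)([CH2:2]C)[S@:8](C)=[O:9]>>CC/[C:1](CC(F)F)=[CH:2]/C.C[S:8][OH:9]`. As drawn, from left to right, this step is a sulfoxide syn elimination. The reactant, `CC[C:1]([CH2:2]C)(CC(F)F)[S@:8](C)=[O:9]`, is built around C1, a quaternary carbon. C1 carries S8, an ethyl group, a difluoroethyl group with both fluorines on its end carbon, and C2. C2 is the methylene carbon of a second ethyl group on C1: it bears a methyl group, H2 and a second hydrogen. C1 itself bears no hydrogen. S8 is drawn as a stereocentre, with C1, a methyl group and the doubly bonded O9 around it. Walking the bonds from H2 to O9 passes C2, C1 and S8. One molecule is drawn on the left and two on the right. The H2-C2 bond breaks and the C1-S8 bond breaks. The H2-O9 bond forms, C1-C2 rises to a double bond, and S8-O9 drops to a single bond. New in the alkene `C/[CH:2]=[C:1](/CC)CC(F)F` is that double bond: C1 now bears the ethyl and difluoroethyl groups, and C2 a methyl group and one hydrogen. In the second product, `C[S:8][OH:9]`, S8 bears a methyl group and O9, and O9 bears the former H2. B3LYP-D3(BJ)/def2-SVP for energies, geometries and harmonic frequencies alike, an ideal gas at 298.15 K and 1 atm; in this class one molecule passes through the saddle point, and barriers count from the reactant at its lowest located minimum. To the electronic barrier are added the changes in zero-point energy and thermal enthalpy and the entropy term, which is minus the temperature times the change in entropy. This step shows 21.7 kcal/mol as electronic barrier and 17.1 kcal/mol in free energy, hence a correction of -4.6 kcal/mol. The entropy term alone comes to -0.6 kcal/mol: a single molecule keeps its translation and nearly all its rotation on the way to the saddle point. Among 127 steps of this class the correction runs from -5.0 kcal/mol to -3.4 kcal/mol in four cases of five, with -4.1 kcal/mol as its median; the step told here lies inside that range. The electronic barrier of a further step, lowered by 4.1 kcal/mol, estimates the barrier in free energy; the margin, 0.9 kcal/mol, was enough for at least four in five counted steps. Here: 17.6 kcal/mol with the median correction, 17.1 kcal/mol by the calculation: 0.5 kcal/mol apart, inside the margin. This step's electronic barrier is better taken from ωB97M-V/def2-TZVP, which on the same geometries gives 33.1 kcal/mol.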